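Start with what the drawings show, before asking anything of a calculation. The reaction is `C=CC[N+:3](=[CH2:9])[O-:7].C[C:8]#[CH:6]>>C=CC[N:3]1[CH2:9][CH:6]=[C:8](C)[O:7]1`. The nitrone `C=CC[N+:3](=[CH2:9])[O-:7]` has an allyl group on N3, a bare methylene end at C9 and the formal negative charge on O7. Its partner in one member is the alkyne `[CH:6]#[C:8]C`, with a methyl group on C8 and a hydrogen on C6. In the other member the partner is `[CH:6]#[C:8]OC`, with a methoxy group on C8. Nothing else differs between the two. Two bonds form, C9-C6 and O7-C8, and the product `C=CCN1CC=C(C)O1` holds a ring of five atoms. The varied group therefore sits directly on an atom that gains a bond, and it lies one atom away from the other new bond.

What might such a change do? The forecaster reasoned that the methoxy oxygen would pass lone-pair density through the triple bond toward C6. It reasoned that partial positive charge would gather on C8 and that the methoxy oxygen would stabilise it. The forecaster thought the methyl group could offer this only weakly. The forecaster expected the methoxy member to have the lower barrier and named a size for the gap.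

The level is ωB97M-V/def2-TZVP//B3LYP-D3(BJ)/def2-SVP in the gas phase and the energies are given in electronic energy, unless something else is named; a barrier is counted from the separated molecules. The order of the two barriers: the blind forecast that the methoxy member would have the lower barrier holds: the barrier in electronic energy above the separated molecules at ωB97M-V/def2-TZVP//B3LYP-D3(BJ)/def2-SVP in the gas phase for the methyl member, 12.3 kcal/mol, is higher than that for the methoxy member, 10.1 kcal/mol. In a single figure, the barrier in electronic energy above the separated molecules at ωB97M-V/def2-TZVP//B3LYP-D3(BJ)/def2-SVP in the gas phase of the methoxy member lies 2.2 kcal/mol below that of the methyl member. For the size of the effect, the blind forecast of 3.0 kcal/mol for the gap by which the methoxy member would lie below the other, both barriers taken in electronic energy above the separated molecules at ωB97M-V/def2-TZVP//B3LYP-D3(BJ)/def2-SVP in the gas phase, came out 0.8 kcal/mol too large, which counts as a hit.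

A barrier is one number, and it leaves open what differs at the saddle point. The varied group stands on C8. The bond to ask about is O7-C8. For all that comes now, the charges are IAO charges and the bond orders are of Wiberg's kind, in the IAO basis, at B3LYP-D3(BJ)/def2-SVP. O7-C8 at the transition state of the methyl member, 2.19 Å, is shorter than that bond at the transition state of the methoxy member, 2.28 Å. Each optimised structure has its own pair of distances: 2.18 Å for C9-C6 and 2.19 Å for O7-C8 at the transition state of the methyl member, and 2.20 Å for C9-C6 and 2.28 Å for O7-C8 at the transition state of the methoxy member. What of the other end of the nitrone? The two members are about the same in the C9-C6 distance and the charge on C9, all at the transition state.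

Which atoms carry a different charge in the two structures? The place to begin is C8, the bearer of the varied group. The charge on C8 at the transition state of the methoxy member, 0.19 e, is more positive than that at the transition state of the methyl member, 0.03 e. Its neighbour in the alkyne comes next: the charge on C6 at the transition state of the methoxy member, -0.36 e, is more negative than that at the transition state of the methyl member, -0.29 e. On the nitrone side, the charge on O7 at the transition state of the methyl member, -0.46 e, is more positive than that at the transition state of the methoxy member, -0.49 e.

How far along the path do these structures stand? The transition state is early in both members. And where does the step end? The reaction energy in electronic energy between the separate, relaxed molecules of the two sides at ωB97M-V/def2-TZVP//B3LYP-D3(BJ)/def2-SVP in the gas phase for the methyl member, -52.6 kcal/mol, is higher than that for the methoxy member, -61.5 kcal/mol. One check remains on the barriers themselves: the barrier in electronic energy above the separated molecules at B3LYP-D3(BJ)/def2-SVP in the gas phase for the methoxy member, 5.0 kcal/mol, is lower than that for the methyl member, 7.7 kcal/mol.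

Does the O7-C8 distance at the transition state go along with the barrier in this pair?

In this pair the lower barrier in electronic energy above the separated molecules at ωB97M-V/def2-TZVP//B3LYP-D3(BJ)/def2-SVP in the gas phase goes with the longer O7-C8 distance at the transition state.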